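The bonds to be made and broken stand in the reaction `c1ccc([C:7]2=[C:4](c3ncco3)[CH2:1][C:9](=[O:3])[CH2:5]2)cc1>>[O+:3]#[C-:9].c1ccc([C:7](=[CH2:5])[C:4](c2ncco2)=[CH2:1])cc1`: C5-C9 and C1-C9 break, and no new bond joins two atoms that were apart on the left. The step drawn here, read from left to right, is a cheletropic loss of carbon monoxide from a cyclic ketone to a diene. The reactant `[O:3]=[C:9]1[CH2:5][C:7](c2ccccc2)=[C:4](c2ncco2)[CH2:1]1` is a five-membered cyclic ketone whose ring runs C9, C1, C4, C7, C5 and back to C9. The carbonyl carbon C9 carries O3 through a double bond and has C1 and C5 as its ring neighbours. C1 and C5 are methylene carbons, each with two hydrogens. C4 and C7 are joined by the ring's carbon-carbon double bond. C4 bears an oxazole ring, attached through the ring carbon that lies between its oxygen and its nitrogen, and C7 bears a phenyl group. The product side holds two molecules. One is carbon monoxide, `[C-:9]#[O+:3]`, made up of C9 and O3 alone. In it C9-O3 rises to a triple bond, with a formal negative charge on C9 and a formal positive charge on O3. The other is the open-chain diene `[CH2:5]=[C:7]([C:4](=[CH2:1])c1ncco1)c1ccccc1`, whose four-carbon chain reads C5, C7, C4, C1. C5-C7 rises to a double bond, and C4-C1 rises to a double bond. C7-C4 drops to a single bond. C5 and C1 are the terminal methylene carbons of the diene, and C7 and C4 are its inner carbons. By reaction energy is meant the difference between the separate, relaxed molecules of the two sides; one set of geometries, optimised at B3LYP-D3(BJ)/def2-SVP, serves both levels; the energies are electronic, in the gas phase. At B3LYP-D3(BJ)/def2-SVP this step's reaction energy is 33.6 kcal/mol; at B3LYP-D3(BJ)/def2-TZVP it is 27.1 kcal/mol; the shift is -6.5 kcal/mol. Within the class, over 454 counted steps, shifts run from -6.9 kcal/mol to -5.6 kcal/mol in eight cases of ten, with a median of -6.3 kcal/mol; this step is among those counted and lies inside that span. For a further step in this class, its reaction energy at B3LYP-D3(BJ)/def2-SVP less 6.3 kcal/mol stands for the one at B3LYP-D3(BJ)/def2-TZVP, with a margin of 0.7 kcal/mol, that span's farthest reach from its median; such a margin covers the move from one level to the other and says nothing of the error left at the second. Worked on this step, 33.6 kcal/mol less 6.3 kcal/mol makes 27.3 kcal/mol; the calculation at B3LYP-D3(BJ)/def2-TZVP has 27.1 kcal/mol, 0.2 kcal/mol away, inside the margin.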